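The reaction as drawn is `c1cc(NC(=O)[CH:5]=[CH2:9])cc(-c2c[nH]c3ncccc32)c1.[C:3](C1CCCCC1)#[N+:8][O-:2]>>C(=O)([C@@H:5]1[O:2][N:8]=[C:3](C2CCCCC2)[CH2:9]1)Nc1cc(-c2c[nH]c3c2cccn3)ccc1`. In the substrate, a terminal alkene carries the amide carbonyl on C5, and C9 is the methylene end. The amide nitrogen links that carbonyl to a benzene ring, which bears a fused ring system with two ring nitrogens. In the cyclohexyl nitrile oxide, C3 carries the cyclohexyl ring and is triple-bonded to N8. N8 bears a formal positive charge, and O2 on N8 bears a formal negative charge.

In kind, the step is a cycloaddition of a nitrile oxide to a terminal alkene.

In the product, C9-C3 and C5-O2 are new bonds, C9-C5 turns into a single bond, and C3-N8 is drawn as a double bond. The product carries a new five-membered ring.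

The forecaster was shown the drawings, the changing bonds, the method and what was asked, and no number. The forecaster reasoned that C9-C3 should be the further developed bond at the saddle point because it would carry more of the bonding overlap and would be the stronger new bond. The forecaster expected C5-O2 to be less developed, since the carbonyl substituent would hinder C5. The forecaster reasoned from the barrier of a simple nitrile oxide with ethylene. The amide carbonyl should polarise the alkene and lower its acceptor orbital, and the alkyl group on the dipole should raise its donor orbital. Activation of this kind should reduce the reference barrier. The forecaster argued that dispersion attraction from the large substituent and the cyclohexyl ring would give further stabilisation relative to the separate molecules. A weak contact of the amide hydrogen with the dipole's oxygen might add a small stabilisation. The bending of the linear dipole should remain the main cost.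

Behind the structures and energies stands a neural network potential named OrbMol v2. The potential approximates ωB97M-V with def2-TZVPD. A small network taught on like steps at the potential's target DFT level corrected both geometries and energies. Barriers count from the separated molecules, as gas-phase electronic energy.

How high is the climb to the saddle point? The computation shows a barrier that comes to 9.3 kcal/mol. The blind guess of 10.0 kcal/mol for the barrier was 0.7 kcal/mol too high. The step as drawn has an energy change of -51.5 kcal/mol, between the separate, relaxed molecules of both sides. The path was traced from one starting conformer.

Now the geometry and the bonding of the saddle point. GFN2-xTB supplied charges and Wiberg bond orders. The new bonds show a bond order of 0.30 for C9-C3 at the saddle and a bond order of 0.18 for C5-O2. Alongside them stand a bond order of 1.64 for C9-C5, a bond order of 2.10 for C3-N8 and a bond order of 1.37 for N8-O2.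

For the new bonds, the product side shows C9-C3 at 1.51 Å at the end of the path and C5-O2 at 1.43 Å at the product end. The optimised saddle point shows C9-C3 measuring 2.12 Å. The guess of 2.22 Å for C9-C3 was 0.10 Å too long. The carbon-oxygen contact there measures C5-O2 at 2.29 Å at the saddle point. The forecast of 2.42 Å for C5-O2 ended up 0.13 Å too long. Not drawn is a hydrogen bond at the end, from a hydrogen on nitrogen to O2.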